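`C[C:1]#[C:9]C.Fc1c(F)c(F)c([S:8][OH:3])c(F)c1F>>C/[CH:1]=[C:9](\C)[S@:8](c1c(F)c(F)c(F)c(F)c1F)=[O:3]`

`C[C:1]#[C:9]C.CC[S:8][OH:3]>>CC[S@@:8](/[C:9](C)=[CH:1]/C)=[O:3]`

The two reactions drawn here belong to one class: read from left to right, each is a syn addition of a sulfenic acid to an alkyne over five centres, giving the vinyl sulfoxide.

The single change between the two structures is the group on S8: the pentafluorophenyl member has a pentafluorophenyl ring there, bound through a ring carbon, and the ethyl member has an ethyl group, bound through its methylene carbon. The pentafluorophenyl ring carries five fluorine atoms and no hydrogen. In both members the alkyne carries one methyl group on C1 and one on C9. The other reactant in each member is a sulfenic acid: S8 holds the varied group and O3, and O3 holds H3. In both members two bonds form, C1-H3 and C9-S8, and one breaks, O3-H3. The C1-C9 bond is drawn triple in the alkyne and double in the product, and the S8-O3 bond single in the sulfenic acid and double in the product. The varied group sits directly on S8, an atom that gains a bond; S8 stands between this group and both C9 and O3, and C1 and H3 lie further off. Each product is a vinyl sulfoxide. In it S8 bears O3, C9 and the varied group, C9 also bears a methyl group, and C1 bears the former H3 and a methyl group. H3 and S8 stand on the same side of the double bond, as do the two methyl groups.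

The level and the medium stay the same throughout: B3LYP-D3(BJ)/def2-SVP, in the gas phase; either member's barrier starts from the separated molecules; the geometries come from B3LYP-D3(BJ)/def2-SVP for both kinds of energy, the harmonic frequencies from the same level; a gap is called only where it is larger than 1.0 kcal/mol; the zero-point-corrected energy is the electronic energy plus the zero-point energy of the harmonic vibrations. The barriers in electronic energy are 12.9 kcal/mol for the pentafluorophenyl member and 11.2 kcal/mol for the ethyl member; between the two lies a gap of 1.7 kcal/mol, the ethyl member being the lower. In the zero-point-corrected energy one finds a barrier of 11.2 kcal/mol for the pentafluorophenyl member and of 9.9 kcal/mol for the ethyl member; the gap is 1.3 kcal/mol, and the lower barrier is the ethyl member's. The pentafluorophenyl member's barrier moves by -1.7 kcal/mol from electronic energy to the zero-point-corrected energy, the ethyl member's by -1.3 kcal/mol; the gap between the two, counted as the ethyl member's barrier less the pentafluorophenyl member's, changes from -1.7 kcal/mol to -1.3 kcal/mol, by 0.4 kcal/mol. Taking the counted pairs of the class together, 208 pairs of 166 reactions, the median size of a barrier's move is 1.3 kcal/mol, that of a gap's move 0.2 kcal/mol; 0.4 kcal/mol or less is the move of eight gaps in ten; of the 96 pairs whose gap is called in electronic energy, the order in the zero-point-corrected energy is the same in 91, the reverse in none and too close to call in 5; the count takes in this pair too. For a further pair of this class, the gap in electronic energy carries over to the zero-point-corrected energy as it is, within 0.4 kcal/mol in eight cases of ten; a barrier by itself moves by 1.3 kcal/mol in the median, at least twice as far as a gap (0.2 kcal/mol); these numbers leave aside how near the harmonic treatment comes to the truth. The gap of this pair moves by 0.4 kcal/mol, which lies within the 0.4 kcal/mol that covers eight cases of ten; and the order stands: the lower barrier is the ethyl member's in electronic energy and in the zero-point-corrected energy.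

How often such an estimate holds was counted on some computed cases of the class; for further cases it may hold less often.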